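`O=[C:2]1[CH:4]=[CH:3][C@@H:5]1OC(F)(F)F`

C2 carries the carbonyl oxygen, and C5, bonded directly to C2, carries a hydrogen and the trifluoromethoxy group. C4 stands next to C2 and C3 next to C5; each of these two atoms bears one hydrogen, and a ring double bond joins them. The drawn reactant has a four-membered ring. The drawn step is `O=[C:2]1[CH:4]=[CH:3][C@@H:5]1OC(F)(F)F>>O=[C:2]=[CH:4]/[CH:3]=[CH:5]/OC(F)(F)F`. Read from the drawing, C2-C5 breaks, C2-C4 rises to a double bond, C3-C5 rises to a double bond, and C4-C3 drops to a single bond. In the product, C5 still bears the trifluoromethoxy group, and C2 carries its oxygen at the end of an open chain. The step drawn here, read from left to right, is an electrocyclic ring opening of a cyclobutenone to a vinylketene.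

How high is the saddle point between these two structures? When a barrier is quoted, which kind of energy and which level of theory are meant? How far does the figure move from one choice to the next? For the numbers below, unless the sentence names something else, read every energy as electronic energy at ωB97M-V/def2-TZVP on geometries from B3LYP-D3(BJ)/def2-SVP in the gas phase and every barrier as measured from the reactant at its lowest located minimum. The calculation gives this step a barrier of 24.1 kcal/mol above the reactant at its lowest located minimum, in electronic energy at ωB97M-V/def2-TZVP//B3LYP-D3(BJ)/def2-SVP in the gas phase.

Zero-point energy is the first addition to the bare electronic energy, and the step then shows a barrier of 22.4 kcal/mol above the reactant at its lowest located minimum, in electronic energy with zero-point energy at ωB97M-V/def2-TZVP//B3LYP-D3(BJ)/def2-SVP in the gas phase. Enthalpy is the next kind, with a barrier of 22.5 kcal/mol above the reactant at its lowest located minimum, in enthalpy at ωB97M-V/def2-TZVP//B3LYP-D3(BJ)/def2-SVP in the gas phase. The free energy of activation is the difference in Gibbs free energy between the transition state and the reactant, the quantity that enters a rate expression. For this step the calculation arrives at a barrier of 21.9 kcal/mol above the reactant at its lowest located minimum, in free energy (harmonic, 1 atm) at ωB97M-V/def2-TZVP//B3LYP-D3(BJ)/def2-SVP in the gas phase. A different treatment of the low modes brings a barrier of 22.2 kcal/mol above the reactant at its lowest located minimum, in free energy (low modes after Grimme, 1 atm) at ωB97M-V/def2-TZVP//B3LYP-D3(BJ)/def2-SVP in the gas phase. The standard state comes next, and the harmonic treatment then shows a barrier of 21.9 kcal/mol above the reactant at its lowest located minimum, in free energy (harmonic, 1 M) at ωB97M-V/def2-TZVP//B3LYP-D3(BJ)/def2-SVP in the gas phase. With the other low-mode treatment, the same standard state gives a barrier of 22.2 kcal/mol above the reactant at its lowest located minimum, in free energy (low modes after Grimme, 1 M) at ωB97M-V/def2-TZVP//B3LYP-D3(BJ)/def2-SVP in the gas phase. What does free energy do at the level of the geometries? At B3LYP-D3(BJ)/def2-SVP in the gas phase, free energy (harmonic, 1 atm) in place of electronic energy lowers the barrier, counted from the reactant at its lowest located minimum, by 2.2 kcal/mol.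

Now the geometries stay fixed and the level of the energy calculation changes. On the geometries optimised at B3LYP-D3(BJ)/def2-SVP, the saddle point's and those of the minima on both sides, the barrier in electronic energy above the reactant at its lowest located minimum in the gas phase comes to 20.8 kcal/mol at B3LYP-D3(BJ)/def2-SVP, 21.3 kcal/mol at B3LYP/6-31G(d), 22.1 kcal/mol at PBE0-D3(BJ)/def2-TZVP and 24.1 kcal/mol at ωB97M-V/def2-TZVP. Two of these values can be set against the value at the level of the geometries. With B3LYP-D3(BJ)/def2-SVP as the reference, B3LYP/6-31G(d)//B3LYP-D3(BJ)/def2-SVP moves the barrier, counted from the reactant at its lowest located minimum, by no more than 0.5 kcal/mol, in electronic energy in the gas phase: the two values count as about the same. With B3LYP-D3(BJ)/def2-SVP as the reference, PBE0-D3(BJ)/def2-TZVP//B3LYP-D3(BJ)/def2-SVP gives a barrier, counted from the reactant at its lowest located minimum, that is 1.3 kcal/mol higher, in electronic energy in the gas phase.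

The path ends at `O=C=C/C=C/OC(F)(F)F`. The step has a reaction energy of -6.0 kcal/mol between the minima at the two ends of the path, in electronic energy at B3LYP-D3(BJ)/def2-SVP in the gas phase. It has a reaction energy of -3.2 kcal/mol between the minima at the two ends of the path, in electronic energy at ωB97M-V/def2-TZVP//B3LYP-D3(BJ)/def2-SVP in the gas phase.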